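Start with the groups on the reacting atoms, as drawn here: `CC[CH2:5][C:2]1([N+:9](C)(C)[O-:4])CCC1>>CC[CH:5]=[C:2]1CCC1.C[N:9](C)[OH:4]`. As drawn, from left to right, this step is a Cope elimination. What sits on C2? It is a carbon of a four-membered ring, and beyond its two ring bonds it bears N9 and C5. What sits on N9? Two methyl groups, C2 and O4; N9 carries the positive charge and O4 the negative one, the pair of an amine oxide. And C5? It is the methylene carbon of a propyl chain, bearing an ethyl group, H5 and one further hydrogen. Which bonds change? H5-C5 breaks, H5-O4 forms, C2-N9 breaks, and C5-C2 rises to a double bond. What is new in the products? You get two molecules: an alkene, with C5 bearing the ethyl group and one hydrogen, and a neutral hydroxylamine, with N9 and O4 free of formal charge. Counted from the reactant at its lowest located minimum: electronic energies, gas phase, geometries from B3LYP-D3(BJ)/def2-SVP throughout. At B3LYP-D3(BJ)/def2-SVP this step's barrier is 22.5 kcal/mol, at B3LYP-D3(BJ)/def2-TZVP 24.5 kcal/mol: a move by +2.0 kcal/mol. In its class 81 steps are computed alike, median move +2.8 kcal/mol; eight of ten of those steps lie between +1.5 kcal/mol and +3.7 kcal/mol: this step lies inside that span. Take what B3LYP-D3(BJ)/def2-SVP gives for the barrier of a next step computed alike, add the class's median, and the result estimates the B3LYP-D3(BJ)/def2-TZVP barrier within an allowance of 1.3 kcal/mol: it held in eight of ten or more of these steps. This step's own barriers, 22.5 kcal/mol at B3LYP-D3(BJ)/def2-SVP and 24.5 kcal/mol at B3LYP-D3(BJ)/def2-TZVP, differ by 2.0 kcal/mol; the sum comes to 25.3 kcal/mol with the median, 0.8 kcal/mol away: within the allowance. This step does not belong to the 81 steps counted. This step's barrier is better taken from ωB97M-V/def2-TZVP, which on the same geometries gives 32.1 kcal/mol.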